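Amine borane side, `COC[NH2+:9][BH3-:3]`: N9 and B3 are bonded to each other, N9 with the formal plus and B3 with the formal minus. N9 also carries a methoxymethyl group, meaning a methylene joined to an oxygen that bears a methyl group, and two hydrogens, one of them named H9. B3 carries three hydrogens, one of them named H3. Carbonyl side, `C[C@@H](CC#N)[CH:7]=[O:1]`: C7 is double-bonded to O1 and carries one hydrogen. Its neighbour is a stereocentre with a methyl group and a methylene that bears the cyano group, and that stereocentre is drawn alike on both sides.

The whole step as drawn: `COC[NH2+:9][BH3-:3].C[C@@H](CC#N)[CH:7]=[O:1]>>COC[NH:9][BH2:3].C[C@@H](CC#N)[CH2:7][OH:1]`.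

Reading across: H9 leaves N9 and ends up on O1, and H3 leaves B3 and ends up on C7. Two bonds form, H9-O1 and H3-C7, and two break, H9-N9 and B3-H3. C7-O1 drops to a single bond. B3-N9 is drawn single on both sides, and the formal charges on N9 and B3 are gone on the right. There N9 keeps its methoxymethyl group and one hydrogen, and B3 keeps two hydrogens, which gives `BNCOC`. C7 now carries two hydrogens and O1 carries one, which gives `C[C@H](CO)CC#N`.

The step drawn here, read from left to right, is a transfer of two hydrogens from an amine borane to a carbonyl group.

For everything below, the level is B3LYP-D3(BJ)/def2-SVP in the gas phase, the energies are given in electronic energy and a barrier is counted from the complex of the two partners, unless something else is named. Bond orders are Wiberg bond orders in the IAO basis.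

Keep an eye on H9 and H3, each with the atom that holds it and the atom that receives it. 26% into the stretch of the path in which the bonds change, the electronic energy at B3LYP-D3(BJ)/def2-SVP in the gas phase stands at 5.7 kcal/mol above the complex of the two partners; H9-O1 is 1.63 Å long (bond order 0.12), H3-C7 is 1.70 Å long (0.18), H9-N9 is 1.05 Å long (0.77), B3-H3 is 1.26 Å long (0.76).

Where does the transition state lie? The transition state comes at 46% of the stretch of the path in which the bonds change. How high does it stand? The path has a barrier that comes to 8.0 kcal/mol above the complex of the two partners, in electronic energy at B3LYP-D3(BJ)/def2-SVP in the gas phase. Right beside it comes a barrier that comes to 12.1 kcal/mol above the complex of the two partners, in electronic energy at ωB97M-V/def2-TZVP//B3LYP-D3(BJ)/def2-SVP in the gas phase.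

How far have H9-O1, H3-C7, H9-N9 and B3-H3 come at that saddle point? At the transition state the four forming and breaking bonds stand, on average, at 39% of their change in bond order; under 40% counts as early and over 60% as late, so it is early; the per cent of the stretch measures something else, the place on the way. Along the path the bonds change in one stage.

Then H9-O1, H3-C7, H9-N9 and B3-H3 once more. 76% into the stretch of the path in which the bonds change, the electronic energy at B3LYP-D3(BJ)/def2-SVP in the gas phase stands at 5.4 kcal/mol below the complex of the two partners; H9-O1 is 0.99 Å long (bond order 0.73), H3-C7 is 1.12 Å long (0.83), H9-N9 is 1.68 Å long (0.14), B3-H3 is 1.73 Å long (0.12). The point at 76% of that stretch is not the path's end: its energy stands 19.7 kcal/mol above the minimum at the product end of the path. The step has a reaction energy that comes to -25.1 kcal/mol between the minima at the two ends of the path, in electronic energy at B3LYP-D3(BJ)/def2-SVP in the gas phase.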